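Which bonds have to be made and broken in `[C:5](=[NH:6])=[CH:2][CH:8]=[CH2:9].C=[CH:10]N>>[H]/[N:6]=[C:5](/[CH:2]=[CH:8]\[CH3:9])[C:10](=C)N`? C5-C10 forms, C9-H10 forms, and C10-H10 breaks. In the same step C5-C2 drops to a single bond, C2-C8 rises to a double bond, and C9-C8 drops to a single bond. Now look at the two reactants. In `C=[CH:10]N`, C10 bears the amino group as well as H10. In `[CH2:9]=[CH:8][CH:2]=[C:5]=[NH:6]`, C5 sits between N6 and C2, and C9 is the methylene end, which becomes a methyl group in `[H]/N=C(/C=C\C)C(=C)N`.

The calculation optimised the saddle point and the minima on both sides at B3LYP-D3(BJ)/def2-SVP, in the gas phase. At that saddle point six of the seven named atoms form a ring, and C5-N6, which is drawn double on both sides and changes only in its computed bond order, lies outside it. Every other level you meet here is a single point on those same geometries. Two questions are open for you. How high is the barrier at each level? And how far apart do the levels put it?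

Start with the geometry's own level. Barriers are counted from the separated molecules; unless something else is named they are given in electronic energy, in the gas phase, at B3LYP-D3(BJ)/def2-SVP. How high is the climb to this saddle point? The calculation gives a 36.5 kcal/mol barrier in electronic energy above the separated molecules at B3LYP-D3(BJ)/def2-SVP in the gas phase.

What happens once you leave the dispersion term off? On those same geometries you now have a 44.4 kcal/mol barrier in electronic energy above the separated molecules at B3LYP/def2-SVP//B3LYP-D3(BJ)/def2-SVP in the gas phase. At B3LYP-D3(BJ)/def2-SVP, in electronic energy, the D3(BJ) dispersion term lowers the barrier, counted from the separated molecules, by 7.9 kcal/mol.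

One level remains. What does it give? Here you find a 44.2 kcal/mol barrier in electronic energy above the separated molecules at M06-2X/def2-TZVP//B3LYP-D3(BJ)/def2-SVP in the gas phase. Set against B3LYP-D3(BJ)/def2-SVP, M06-2X/def2-TZVP//B3LYP-D3(BJ)/def2-SVP raises the barrier, counted from the separated molecules, by 7.7 kcal/mol, both in electronic energy in the gas phase.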